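Start with what sits on the reacting atoms in `O=C1CC[N+:5](=[CH2:9])[N-:6]1.CC(C)(C)[C:1]#[CH:2]>>CC(C)(C)[C:1]1=[CH:2][N:6]2C(=O)CC[N:5]2[CH2:9]1`. On the left, N5 carries a positive charge and a methylene end, C9, joined to it by a double bond. N6, next door, carries the negative charge and is bonded to the carbonyl carbon of the five-membered ring. On the alkyne, C1 bears the tert-butyl group and C2 bears a hydrogen. The step drawn here, read from left to right, is a 1,3-dipolar cycloaddition of an azomethine imine to an alkyne. Two bonds form on the way to the product: C9-C1 and N6-C2. C9-N5 drops to a single bond, and C1-C2 is drawn triple on the left and double on the right. C1, C2, N6, N5 and C9 end up in a new five-membered ring, which shares both nitrogens with the old one.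

How high is the barrier for this pair, and how far does that number differ from level to level? The saddle point and the minima on both sides were optimised at B3LYP-D3(BJ)/def2-SVP, and every other level here is a single point on those geometries. Here the level is B3LYP-D3(BJ)/def2-SVP in the gas phase, energies are told in electronic energy and a barrier is measured from the separated molecules, save where something else is named. The geometry's own level gives a barrier that comes to 7.2 kcal/mol above the separated molecules, in electronic energy at B3LYP-D3(BJ)/def2-SVP in the gas phase.

Now the single points. Swapping the basis set on those structures brings a barrier that comes to 6.3 kcal/mol above the separated molecules, in electronic energy at B3LYP-D3(BJ)/6-31G(d)//B3LYP-D3(BJ)/def2-SVP in the gas phase. A second swap of basis set brings a barrier that comes to 11.5 kcal/mol above the separated molecules, in electronic energy at B3LYP-D3(BJ)/def2-TZVP//B3LYP-D3(BJ)/def2-SVP in the gas phase. Another functional with the original basis set, on the same geometries, brings a barrier that comes to 9.3 kcal/mol above the separated molecules, in electronic energy at ωB97X-D/def2-SVP//B3LYP-D3(BJ)/def2-SVP in the gas phase. One last pairing of functional and basis set gives a barrier that comes to 11.3 kcal/mol above the separated molecules, in electronic energy at ωB97M-V/def2-TZVP//B3LYP-D3(BJ)/def2-SVP in the gas phase.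

And the energy of the whole step, from the two starting molecules to the product? The level of the optimisation puts it at a reaction energy of -60.3 kcal/mol between the separate, relaxed molecules of the two sides, in electronic energy at B3LYP-D3(BJ)/def2-SVP in the gas phase. The first basis-set swap gives a reaction energy of -59.3 kcal/mol between the separate, relaxed molecules of the two sides, in electronic energy at B3LYP-D3(BJ)/6-31G(d)//B3LYP-D3(BJ)/def2-SVP in the gas phase. The second gives a reaction energy of -50.6 kcal/mol between the separate, relaxed molecules of the two sides, in electronic energy at B3LYP-D3(BJ)/def2-TZVP//B3LYP-D3(BJ)/def2-SVP in the gas phase. The other functional gives a reaction energy of -67.4 kcal/mol between the separate, relaxed molecules of the two sides, in electronic energy at ωB97X-D/def2-SVP//B3LYP-D3(BJ)/def2-SVP in the gas phase. The last pairing gives a reaction energy of -58.1 kcal/mol between the separate, relaxed molecules of the two sides, in electronic energy at ωB97M-V/def2-TZVP//B3LYP-D3(BJ)/def2-SVP in the gas phase.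

Back to the barrier, with each single point set against the level of the optimisation. For the first swap of basis set, going from B3LYP-D3(BJ)/def2-SVP to B3LYP-D3(BJ)/6-31G(d)//B3LYP-D3(BJ)/def2-SVP, in electronic energy in the gas phase, moves the barrier, counted from the separated molecules, by 0.9 kcal/mol: the two values count as about the same. For the second swap, going from B3LYP-D3(BJ)/def2-SVP to B3LYP-D3(BJ)/def2-TZVP//B3LYP-D3(BJ)/def2-SVP, in electronic energy in the gas phase, raises the barrier, counted from the separated molecules, by 4.3 kcal/mol. For the other functional, going from B3LYP-D3(BJ)/def2-SVP to ωB97X-D/def2-SVP//B3LYP-D3(BJ)/def2-SVP, in electronic energy in the gas phase, raises the barrier, counted from the separated molecules, by 2.1 kcal/mol. And for the last pairing, going from B3LYP-D3(BJ)/def2-SVP to ωB97M-V/def2-TZVP//B3LYP-D3(BJ)/def2-SVP, in electronic energy in the gas phase, raises the barrier, counted from the separated molecules, by 4.1 kcal/mol.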